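`C[C:5](C)=[N:4][CH2:8][NH:3]C`

Two methyl groups sit on C5, and a methyl group and a hydrogen sit on N3, in the step `C[C:5](C)=[N:4][CH2:8][NH:3]C>>C[C:5](C)([N:4]=[CH2:8])[NH:3]C`. In this step, as in every member of its class, a carbon-nitrogen bond forms, a carbon-nitrogen bond breaks, a carbon-nitrogen single bond becomes a double bond and a carbon-nitrogen double bond becomes a single bond; the members are steps that start from one molecule, all from a public data set and recomputed here. For the class it counts which bonds change and which of them share an atom, nothing else in the molecule; no member has more than 10 non-hydrogen atoms. The reactant is an open chain with no ring in it. C8, a methylene carbon with two hydrogens, links N3 on one side to N4 on the other. N3 is a secondary amine nitrogen. N4 carries no hydrogen and is joined by a double bond to C5, so C5 is the carbon of an imine, and it has no hydrogen of its own. N3 and C5 are unbonded in the reactant and stand three bonds apart along the chain, through C8 and N4. In the step the amine nitrogen N3 shifts from C8 to C5: C8-N3 breaks and N3-C5 forms. C5-N4 drops to a single bond and C8-N4 rises to a double bond. At the saddle point the reacting atoms N3, C5, N4 and C8 form a ring of four atoms. The product carries a methylene end on N4, and C5 is now a saturated carbon bearing two methyl groups and the two nitrogens N3 and N4. Gas phase, electronic energies, barriers from the minimum at the reactant end of the path; the geometries come from B3LYP-D3(BJ)/def2-SVP. Between M06-2X/def2-TZVP and ωB97M-V/def2-TZVP this step's barrier moves by -0.8 kcal/mol: from 57.3 kcal/mol to 56.5 kcal/mol. Its class, 116 steps computed alike, has a median of -1.6 kcal/mol for that change, with eight of ten from -2.4 kcal/mol to -0.6 kcal/mol: this step lies inside that span. Take the barrier at M06-2X/def2-TZVP of a next step computed alike and add the median of its class; the barrier at ωB97M-V/def2-TZVP should lie within 1.0 kcal/mol of that: the sum lay that near in eight of ten or more of the steps counted. Two distances for this step: 0.8 kcal/mol between its barriers at M06-2X/def2-TZVP and at ωB97M-V/def2-TZVP as they stand, 0.8 kcal/mol once the median is added (55.7 kcal/mol): the latter is within the allowance. This step belongs to the 116 steps counted.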